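Note to self: one saddle point, several levels, so keep the geometry and the energies apart in my head.

The reaction as drawn: `C[C:9](=O)[NH2:4].N[CH:6]=O>>C[C:9](=O)[C:6](N)=O.[NH3:4]`. In the first molecule, C9 bears a methyl group, a doubly bonded oxygen and the amino nitrogen N4. In the second, C6 bears a doubly bonded oxygen, an amino group and the hydrogen H6. Both reacting carbons are carbonyl carbons, and each carries a nitrogen. Reading the two sides against each other, C9-C6 forms and N4-H6 forms, while C6-H6 breaks and C9-N4 breaks, all in the same step. The product side has the two carbonyl carbons joined directly, the methyl group still on C9 and the amino group still on C6, and N4 ends up as ammonia.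

The four reacting atoms are C9, C6, H6 and N4, and at the saddle point they form a ring of four atoms. That saddle point and the minima on both sides were optimised at B3LYP-D3(BJ)/def2-SVP. Every other level here is a single point on those geometries.

Open questions for this step: how high is the barrier at each level, what does the reaction energy come to at each, and how far does each barrier sit from the one at the geometry's own level?

Convention for these notes: energies are given in electronic energy at B3LYP-D3(BJ)/def2-SVP in the gas phase, unless something else is named, and a barrier is counted from the separated molecules. The reference number is a barrier of 64.9 kcal/mol in electronic energy above the separated molecules at B3LYP-D3(BJ)/def2-SVP in the gas phase. The first single point carries a barrier of 70.1 kcal/mol in electronic energy above the separated molecules at B3LYP/def2-SVP//B3LYP-D3(BJ)/def2-SVP in the gas phase. The second comes out with a barrier of 69.5 kcal/mol in electronic energy above the separated molecules at M06-2X/def2-TZVP//B3LYP-D3(BJ)/def2-SVP in the gas phase. For the third, the calculation has a barrier of 69.6 kcal/mol in electronic energy above the separated molecules at ωB97M-V/def2-TZVP//B3LYP-D3(BJ)/def2-SVP in the gas phase.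

Now the energy of the two sides, in the same order. Here the reference is a reaction energy in electronic energy between the separate, relaxed molecules of the two sides at B3LYP-D3(BJ)/def2-SVP in the gas phase that comes to 9.2 kcal/mol. Next comes a reaction energy in electronic energy between the separate, relaxed molecules of the two sides at B3LYP/def2-SVP//B3LYP-D3(BJ)/def2-SVP in the gas phase that comes to 10.3 kcal/mol. The third entry is a reaction energy in electronic energy between the separate, relaxed molecules of the two sides at M06-2X/def2-TZVP//B3LYP-D3(BJ)/def2-SVP in the gas phase that comes to 7.7 kcal/mol. Closing this list stands a reaction energy in electronic energy between the separate, relaxed molecules of the two sides at ωB97M-V/def2-TZVP//B3LYP-D3(BJ)/def2-SVP in the gas phase that comes to 7.0 kcal/mol.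

Back to the barrier, this time as shifts, again in the same order. The dispersion term gets its own line: at B3LYP-D3(BJ)/def2-SVP, in electronic energy, the D3(BJ) dispersion term lowers the barrier, counted from the separated molecules, by 5.2 kcal/mol. For the second single point, going from B3LYP-D3(BJ)/def2-SVP to M06-2X/def2-TZVP//B3LYP-D3(BJ)/def2-SVP, in electronic energy in the gas phase, raises the barrier, counted from the separated molecules, by 4.6 kcal/mol. And for the third, going from B3LYP-D3(BJ)/def2-SVP to ωB97M-V/def2-TZVP//B3LYP-D3(BJ)/def2-SVP, in electronic energy in the gas phase, raises the barrier, counted from the separated molecules, by 4.8 kcal/mol.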